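`C/[N+:8]([CH2-:1])=[CH:3]\C.CCCC[C:7]#[CH:4]`

Each reaction joins the same partner, `C/[N+:8]([CH2-:1])=[CH:3]\C`, to a terminal alkyne. In that partner N8 stands between C1, a methylene end, and C3, which bears a methyl group and a hydrogen; N8 carries a methyl group of its own. In the alkyne C4 bears a hydrogen, and C7 bears a chain that starts with a methylene group in both cases. The two reactions are `C/[N+:8]([CH2-:1])=[CH:3]\C.CCCC[C:7]#[CH:4]>>CCCC[C:7]1=[CH:4][C@@H:3](C)[N:8](C)[CH2:1]1` and `C/[N+:8]([CH2-:1])=[CH:3]\C.COC(=O)CC[C:7]#[CH:4]>>COC(=O)CC[C:7]1=[CH:4][C@@H:3](C)[N:8](C)[CH2:1]1`. Two bonds form, C3-C4 and C1-C7, and the drawn product is a five-membered ring in which C3-N8 drops to a single bond and C4-C7 to a double bond. The one change stands on the methylene group attached to C7: a propyl group in one member, a (methoxycarbonyl)methyl group in the other. The first atom of that group lies two bonds from C7.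

From the structures one would expect the alkyne to act as the electrophilic partner, so anything draining electron density from C4 and C7 should favour the attack. The forecaster reasoned that the saturated carbons of the tether would insulate C7 almost completely from the ester group. It reasoned that only a small polarization would survive, and that polarization should leave the alkyne a little more electron poor in the ester member. The carbonyl oxygen might also find a weak attractive contact near N8. The forecaster concluded that the two barriers would be essentially the same, with the ester member expected to have the marginally lower barrier.

The level is ωB97M-V/def2-TZVP//B3LYP-D3(BJ)/def2-SVP in the gas phase, the energies are given in electronic energy and a barrier is counted from the separated molecules, unless something else is named. The blind forecast that the two barriers would come out about the same does not hold: the barrier in electronic energy above the separated molecules at ωB97M-V/def2-TZVP//B3LYP-D3(BJ)/def2-SVP in the gas phase for the propyl member, -0.9 kcal/mol, is higher than that for the (methoxycarbonyl)methyl member, -2.7 kcal/mol. Now the size of the gap. The blind forecast of 0.6 kcal/mol for the gap between the two barriers in electronic energy above the separated molecules at ωB97M-V/def2-TZVP//B3LYP-D3(BJ)/def2-SVP in the gas phase came out 1.2 kcal/mol too small. In the calculation, the barrier in electronic energy above the separated molecules at ωB97M-V/def2-TZVP//B3LYP-D3(BJ)/def2-SVP in the gas phase of the propyl member lies 1.8 kcal/mol above that of the (methoxycarbonyl)methyl member.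

The reacting atoms form a ring of five atoms at the transition state of each member. The varied chain stands on C7. The new bond at that carbon is C1-C7. The optimised structures have C1-C7 measuring 2.57 Å at the transition state of the propyl member and C1-C7 measuring 2.60 Å at the transition state of the (methoxycarbonyl)methyl member. At the other alkyne carbon, C4, the new bond is C3-C4. C3-C4 at the transition state of the propyl member, 2.55 Å, is longer than that bond at the transition state of the (methoxycarbonyl)methyl member, 2.51 Å. Inside each member the two new bonds stand side by side. C3-C4 at the transition state of the propyl member, 2.55 Å, and C1-C7, 2.57 Å, are about the same. C3-C4 at the transition state of the (methoxycarbonyl)methyl member, 2.51 Å, is shorter than C1-C7, 2.60 Å.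

How far has each bond come? By bond order is meant the Wiberg bond order in the IAO basis, by charge the IAO charge, at B3LYP-D3(BJ)/def2-SVP. C1-C7 and C3-C4 are about equally far along at the transition state of the propyl member, and at the transition state of the (methoxycarbonyl)methyl member, C3-C4 and C1-C7 are about equally far along. Along the path, the transition state is early in both members. The four carbons that gain a bond are C1, C3, C4 and C7. The two members are about the same in the charge on C3, the charge on C1, the charge on C4 and the charge on C7, all at the transition state.

Each step ends at its ring, `CCCCC1=C[C@@H](C)N(C)C1` for the propyl member and `COC(=O)CCC1=C[C@@H](C)N(C)C1` for the (methoxycarbonyl)methyl member. The reaction energy in electronic energy between the separate, relaxed molecules of the two sides at ωB97M-V/def2-TZVP//B3LYP-D3(BJ)/def2-SVP in the gas phase for the (methoxycarbonyl)methyl member, -91.8 kcal/mol, and that for the propyl member, -91.1 kcal/mol, are about the same. The geometry calculation has its own pair of barriers: the barrier in electronic energy above the separated molecules at B3LYP-D3(BJ)/def2-SVP in the gas phase for the (methoxycarbonyl)methyl member, -6.0 kcal/mol, is lower than that for the propyl member, -2.8 kcal/mol.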